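`C[Si](C)(C)O[C:9]1=[CH:3][CH:1]=[CH:8][CH2:5][S:4]1`

A trimethylsilyloxy group sits on C9, the ring carbon next to S4, in the step `C[Si](C)(C)O[C:9]1=[CH:3][CH:1]=[CH:8][CH2:5][S:4]1>>C[Si](C)(C)O[C:9](/[CH:3]=[CH:1]\[CH:8]=[CH2:5])=[S:4]`. S4 has C5 on its other side, and C5 is the one saturated carbon of the ring, a methylene group. C3, C1 and C8 carry one hydrogen each. On the left C9 is doubly bonded to C3 and C8 to C1; on the right S4 is doubly bonded to C9, which keeps its silyloxy group, and C5 is a methylene end.

The step drawn here, read from left to right, is a six-electron ring opening of a 2H-thiopyran, in which the bond from sulfur to the saturated ring carbon breaks, to an open-chain thiocarbonyl compound with a cis middle double bond.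

Which bonds change? S4-C5 breaks, and no bond forms. As drawn, S4-C9 rises to a double bond, and so do C5-C8 and C1-C3. C8-C1 drops to a single bond, and so does C3-C9.

What should such a path look like? With one bond breaking and none forming, one would expect a single concerted passage through one transition state. The forecaster reasoned that a carbon-sulfur π bond would be weak beside the single bond it would replace, and that the opening would be clearly uphill. An uphill opening should put the transition state toward the product side, so the forecaster concluded that it would be late. For the height, the forecaster reasoned that the long soft sulfur-carbon bond would ease the opening, and that the energy of the opening would bound the barrier from below.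

Now the path itself. What follows is electronic energy at B3LYP-D3(BJ)/def2-SVP in the gas phase wherever nothing else is named, with each barrier counted from the minimum at the reactant end of the path. Throughout, by bond order is meant the Wiberg bond order in the IAO basis.

The bond to watch is S4-C5. 50% into the stretch of the path in which the bonds change, the electronic energy at B3LYP-D3(BJ)/def2-SVP in the gas phase stands at 18.1 kcal/mol above the minimum at the reactant end of the path; S4-C5 is 2.34 Å long (bond order 0.55).

Where does the transition state lie? The transition state lies at 62% of the stretch of the path in which the bonds change. The blind forecast that the transition state would be late holds: judged by how far the bond change has come at the transition state, 63% (under 40% early, over 60% late), the transition state is late; the per cent of the stretch says where it lies on the way, which is another measure.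

How high is it? The calculation finds a 26.5 kcal/mol barrier in electronic energy above the minimum at the reactant end of the path at ωB97M-V/def2-TZVP//B3LYP-D3(BJ)/def2-SVP in the gas phase. Beside it stands an 18.8 kcal/mol barrier in electronic energy above the minimum at the reactant end of the path at B3LYP-D3(BJ)/def2-SVP in the gas phase. The blind forecast of 27.0 kcal/mol for the barrier in electronic energy above the minimum at the reactant end of the path at B3LYP-D3(BJ)/def2-SVP in the gas phase came out 8.2 kcal/mol too high.

Then the bond to look at is S4-C5 once more. 76% into the stretch of the path in which the bonds change, the electronic energy at B3LYP-D3(BJ)/def2-SVP in the gas phase stands at 18.0 kcal/mol above the minimum at the reactant end of the path; S4-C5 is 2.56 Å long (bond order 0.25). At 76% of that stretch the path is not yet at its end: the energy there lies 8.6 kcal/mol above the minimum at the product end of the path. The calculation gives a reaction energy of 9.4 kcal/mol in electronic energy between the minima at the two ends of the path at B3LYP-D3(BJ)/def2-SVP in the gas phase.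

What shape does the change of the bonds take along the path? The blind forecast that the path would run in one stage holds: along the path the bonds change in one stage.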